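The forecaster thought at once of two double bonds closing on each other within one molecule. The reactant `C[C:4](C)=[N:8]C[CH:1]=[O:5]` holds an imine and an aldehyde, joined through a single methylene group. In the product `C[C:4]1(C)[O:5][CH:1]2C[N:8]21` C1-N8 forms and C4-O5 forms. C1-O5 drops to a single bond and C4-N8 drops to a single bond. A ring of three atoms and a ring of four atoms share the new C1-N8 edge.

Which of the two new bonds would be the shorter one at the saddle point? The forecaster reasoned that the lone pair on N8 would attack the carbonyl carbon C1, so it expected a short contact there. The forecaster held that C4 with its two methyl groups would be a poorer partner for O5, and it expected that contact to remain long.

How high would the climb be? The forecaster argued that closing two double bonds to a ring of four atoms should be electronically unfavourable. It reasoned that the one-carbon tether and the small rings would add to the cost. It therefore expected a very high barrier.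

Where on the path would the saddle point stand? The forecaster judged that the product should lie high above the reactant, so it expected a late transition state.

Now the geometry. The four reacting atoms form a ring of four atoms, and the calculation gives C1-N8 at 1.59 Å and C4-O5 at 2.05 Å at the transition state. In the finished product it gives C1-N8 at 1.48 Å at the product end of the path and C4-O5 at 1.46 Å.

How far have the bonds changed? A word on definitions comes beforehand: charges are IAO charges and bond orders are Wiberg bond orders in the IAO basis, at B3LYP-D3(BJ)/def2-SVP. By this count, C1-N8 has made 76% of its change in bond order at the transition state, while C4-O5 has made 41% of its change in bond order. The calculation also finds that on average the two forming bonds stand at 58% of their change in bond order. The two former double bonds show a C1-O5 bond order of 1.23 and a C4-N8 bond order of 1.25. On the oxygen the calculation gives a charge of -0.37 e on O5 at the reactant end of the path and a charge of -0.59 e on O5 at the transition state. As for the course, the path has a single stage.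

What does it cost? On the convention: what follows is electronic energy at ωB97M-V/def2-TZVP on geometries from B3LYP-D3(BJ)/def2-SVP in the gas phase wherever nothing else is named, with each barrier counted from the minimum at the reactant end of the path. The calculation gives a 58.5 kcal/mol barrier in electronic energy above the minimum at the reactant end of the path at ωB97M-V/def2-TZVP//B3LYP-D3(BJ)/def2-SVP in the gas phase. For the whole step it gives a reaction energy of 30.0 kcal/mol in electronic energy between the minima at the two ends of the path at ωB97M-V/def2-TZVP//B3LYP-D3(BJ)/def2-SVP in the gas phase.

What became of the guesses? On the nitrogen contact: the blind forecast of 1.65 Å for C1-N8 at the transition state came out 0.06 Å too long, which counts as a hit. On the oxygen contact: the forecast of 2.05 Å for C4-O5 came out exactly right, which counts as a hit. On the height: the blind forecast of 48.0 kcal/mol for the barrier in electronic energy above the minimum at the reactant end of the path at ωB97M-V/def2-TZVP//B3LYP-D3(BJ)/def2-SVP in the gas phase came out 10.5 kcal/mol too low. On the place of the saddle point: the blind forecast that the transition state would be late does not hold: the transition state is central.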